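`C#C[C:7](=C)[N:5]=C.O=[C:8]=[NH:3]`

An ethynyl group and a doubly bound methylene end sit on C7, and C7 carries N5, which bears a second methylene end through its own double bond, in the drawing `C#C[C:7](=C)[N:5]=C.O=[C:8]=[NH:3]>>C#C[C:7](=C)[NH:3][C:8](=O)[N:5]=C`. The bonds that change in this step: two carbon-nitrogen bonds form, a carbon-nitrogen bond breaks and a carbon-nitrogen double bond becomes a single bond; the members of its class, steps that start from two molecules, drawn from a public data set and recomputed here, share this pattern. Membership goes by the changing bonds and by which of them share an atom, not by what else the molecules bear; the largest member has 10 non-hydrogen atoms.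

The chain `C#C[C:7](=C)[N:5]=C` has no ring as drawn, and neither C7 nor N5 carries a hydrogen. N5 has just two neighbours, C7 and its methylene carbon. The partner `[NH:3]=[C:8]=O` is isocyanic acid, a molecule of three non-hydrogen atoms. Its central carbon C8 has a double bond to oxygen and a double bond to N3, and N3 carries the one hydrogen. C7-N5, a single bond as drawn, breaks. C8-N5 forms, which gives N5 a new neighbour in place of C7. N3-C7 forms, which hands C7 the nitrogen that came with the partner. N3-C8 drops to a single bond. At the saddle point the reacting atoms form a ring of four atoms: C7, N5, C8 and N3. In the product `C#C[C:7](=C)[NH:3][C:8](=O)[N:5]=C`, C8 bears the oxygen, N3 and N5, N3 bears C7, C8 and its hydrogen, and N5 bears C8 and the methylene carbon.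

B3LYP-D3(BJ)/def2-SVP, gas phase, for energies, geometries and harmonic frequencies alike; in this class two molecules meet at the saddle point, and both barriers count from the separated molecules. At absolute zero the vibrations still hold energy, the zero-point energy; its change up to the saddle point corrects the electronic barrier. This step has an electronic barrier of 47.1 kcal/mol; with zero-point energy it stands at 48.4 kcal/mol: a correction of +1.3 kcal/mol. Among 102 steps of this class the correction runs from +0.1 kcal/mol to +1.9 kcal/mol in four cases of five, with +1.2 kcal/mol as its median; the step told here lies inside that range. With 1.2 kcal/mol added, the electronic barrier met the barrier with zero-point energy within 1.1 kcal/mol in at least four of five counted steps; the same serves for a further step of the class. Applied here the rule yields 48.3 kcal/mol, the calculation 48.4 kcal/mol; that leaves 0.1 kcal/mol, which is inside the margin.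

How often such an estimate holds was counted on some computed cases of the class; for further cases it may hold less often.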